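`COC(=O)CC[C@@:4]1([N:7](C)C)[N:1]=[N:6]1`

Reacting carbon: C4 carries the dimethylamino nitrogen N7 and a chain of two methylene carbons that ends in a methyl ester, and its other two bonds are to N1 and N6. As drawn: `COC(=O)CC[C@@:4]1([N:7](C)C)[N:1]=[N:6]1>>COC(=O)CC[C:4][N:7](C)C.[N:1]#[N:6]`. The step drawn here, read from left to right, is a loss of dinitrogen from a diazirine to a carbene. Left side, one molecule: the reactant `COC(=O)CC[C:4]1([N:7](C)C)[N:1]=[N:6]1`, a methyl ester with the diazirine at the other end of its chain. The ring has three atoms and one double bond. C4 is the ring carbon and has no hydrogen on it; N1 and N6 are bonded to each other and carry no substituent. Right side, two molecules: the carbene `COC(=O)CC[C:4][N:7](C)C` and dinitrogen `[N:1]#[N:6]`. In the carbene, C4 has two bonds, one to N7 and one to the methylene carbon of the chain. C4-N1 and C4-N6 both break, and the ring is gone with them. N1-N6, double in the diazirine, is triple in dinitrogen. No pair of atoms on the product side holds a bond that it lacked in the reactant. A reaction energy is the difference between the separate, relaxed molecules of the two sides; electronic energies in the gas phase are used throughout; the geometries come from B3LYP-D3(BJ)/def2-SVP and stay the same at both levels. This step's reaction energy reads -13.6 kcal/mol at B3LYP-D3(BJ)/def2-SVP and -22.4 kcal/mol at B3LYP-D3(BJ)/def2-TZVP, a shift of -8.8 kcal/mol. Over 107 counted steps of this class, the same change of level shifts the reaction energy by -7.9 kcal/mol in the median, by -8.5 kcal/mol to -7.2 kcal/mol in eight of ten; this step, one of those counted, lies under that span. On a further step of the class, its reaction energy at B3LYP-D3(BJ)/def2-SVP less 7.9 kcal/mol stands for the one at B3LYP-D3(BJ)/def2-TZVP, with a margin of 0.7 kcal/mol, as far as that span reaches from the median; what the margin covers is the shift's spread among the counted steps, not the error of either level. This step by the rule: -13.6 kcal/mol less 7.9 kcal/mol comes to -21.5 kcal/mol; the value computed at B3LYP-D3(BJ)/def2-TZVP is -22.4 kcal/mol, a gap of 0.9 kcal/mol, outside the margin.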